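Start with the five-membered ring of `C[C:4]1=[CH:1][CH:6]=[CH:8]C1`. C4 carries a methyl group and sits at one end of the diene: C4-C1 and C6-C8 are drawn double, with C1-C6 single between them. C1 and C6, the inner diene carbons, carry one hydrogen each. C8, the other end of the diene, also carries one hydrogen, and a ring methylene joins C8 back to C4. The partner is the aldehyde `FC(F)C[CH:3]=[O:5]`. Its carbonyl carbon C3 carries one hydrogen and a methylene, and that methylene carries the difluoromethyl group. O5 is bonded to C3 alone.

Drawn out for the methyl member, the whole change is `C[C:4]1=[CH:1][CH:6]=[CH:8]C1.FC(F)C[CH:3]=[O:5]>>C[C@:4]12C[C@H:8]([CH:6]=[CH:1]1)[O:5][C@H:3]2CC(F)F`. Two bonds form, C4-C3 and C8-O5, and the six reacting atoms make a ring at the transition state. C3-O5 drops to a single bond. C4-C1 drops to a single bond, C6-C8 drops to a single bond, and C1-C6 gains double-bond character. The product is the bicycle `C[C@@:4]12[CH:1]=[CH:6][C@@H:8](C1)[O:5][C@H:3]2CC(F)F`, with the old ring methylene as a bridge between C4 and C8. C3 ends up as a ring carbon holding the side chain with the two fluorines. C4 ends up as a bridgehead, bonded to its group, C1, C3 and the bridge.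

The other three members make the same two bonds from the same aldehyde and differ in what sits on C4. `CC[C:4]1=[CH:1][CH:6]=[CH:8]C1` has an ethyl group there, `CO[C:4]1=[CH:1][CH:6]=[CH:8]C1` a methoxy group and `Cl[C:4]1=[CH:1][CH:6]=[CH:8]C1` a chlorine. Sorted by the atom attached to C4, the methyl and ethyl members put a carbon there, the methoxy member an oxygen and the chloro member a chlorine. The varied group therefore stands directly on a reacting atom, at the diene end that takes the carbonyl carbon. The diene end that takes the oxygen is the same in all four.

What should these groups do to the climb, judging from the drawings alone? The forecaster reasoned that the difluoromethyl group would leave the carbonyl electron-poor and wanting an electron-rich diene. Donors on the diene should then make the cycloaddition easier, and withdrawing groups should do the opposite. The forecaster judged that the methoxy group would be the strongest donor of the four, and it expected the lowest barrier for that member. The methyl and ethyl members should come next as mild donors. The forecaster thought that the ethyl group would take up more room at a C4 on its way to a quaternary centre, and it expected the methyl member to lie slightly below the ethyl member. The chloro group should pull electrons from the diene, and the forecaster expected the highest barrier for the chloro member.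

Time to put energies on all this. The setting, unless another is named: electronic energy, ωB97M-V/def2-TZVP//B3LYP-D3(BJ)/def2-SVP, the gas phase, with a barrier measured from the separated molecules. The members are compared by their exo transition states, and the endo ones are left out.

Now the barriers. The blind forecast that the barriers would rise in the order the methoxy member, the methyl member, the ethyl member and the chloro member does not hold: in rising order of the barrier in electronic energy above the separated molecules at ωB97M-V/def2-TZVP//B3LYP-D3(BJ)/def2-SVP in the gas phase: the ethyl member, 20.0 kcal/mol, and the chloro member, 20.1 kcal/mol, and the methyl member, 20.1 kcal/mol, about the same; the methoxy member, 22.8 kcal/mol. That spread comes to a range of 2.8 kcal/mol between the lowest and the highest value of the barrier in electronic energy above the separated molecules at ωB97M-V/def2-TZVP//B3LYP-D3(BJ)/def2-SVP in the gas phase in the series. A second reading of the same structures gives a range of 2.4 kcal/mol between the lowest and the highest value of the barrier in electronic energy above the separated molecules at B3LYP-D3(BJ)/def2-SVP in the gas phase in the series. For the two groups with a carbon on C4, that second reading gives a barrier for the methyl member of 16.8 kcal/mol in electronic energy above the separated molecules at B3LYP-D3(BJ)/def2-SVP in the gas phase and a barrier for the ethyl member of 16.7 kcal/mol in electronic energy above the separated molecules at B3LYP-D3(BJ)/def2-SVP in the gas phase. For the other two members it gives a barrier for the methoxy member of 18.6 kcal/mol in electronic energy above the separated molecules at B3LYP-D3(BJ)/def2-SVP in the gas phase and a barrier for the chloro member of 16.2 kcal/mol in electronic energy above the separated molecules at B3LYP-D3(BJ)/def2-SVP in the gas phase.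

Anyone planning to make these bicycles will also ask about the overall energy change from the two starting molecules to the product. In rising order of the reaction energy in electronic energy between the separate, relaxed molecules of the two sides at ωB97M-V/def2-TZVP//B3LYP-D3(BJ)/def2-SVP in the gas phase: the chloro member, -14.5 kcal/mol, and the ethyl member, -13.9 kcal/mol, and the methyl member, -13.9 kcal/mol, about the same; the methoxy member, -10.9 kcal/mol.

Then the transition states themselves, and how far each new bond has come there. By bond order is meant the Wiberg bond order in the IAO basis, at B3LYP-D3(BJ)/def2-SVP. The transition state is central in all four members. On the carbon-carbon side, C4-C3 stands at 51% of its change in bond order at the transition state of the methyl member, and C4-C3 stands at 52% of its change in bond order at the transition state of the ethyl member. The remaining pair reads the same way: C4-C3 stands at 52% of its change in bond order at the transition state of the methoxy member, and C4-C3 stands at 50% of its change in bond order at the transition state of the chloro member. With the carbon-oxygen bond brought in, the two forming bonds have made 45% of their change in bond order on average at the transition state of the methyl member, and the two forming bonds have made 45% of their change in bond order on average at the transition state of the ethyl member. For the other pair, the two forming bonds have made 48% of their change in bond order on average at the transition state of the methoxy member, and the two forming bonds have made 44% of their change in bond order on average at the transition state of the chloro member.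

O5 bonds to C8, the diene end with no substituent, and that bond deserves a look of its own. In rising order of the share of its change in bond order that C8-O5 has made at the transition state: the chloro member, 38%, and the ethyl member, 38%, and the methyl member, 38%, about the same; the methoxy member, 44%.

One question remains for the four transition states: how evenly do the two new bonds change? In rising order of the synchronicity at the transition state: the ethyl member, 0.85, and the methyl member, 0.85, and the chloro member, 0.86, about the same; the methoxy member, 0.92.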